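For the reaction `[BH3-:9][NH3+:6].CC(C)(C)[C:4](c1ncco1)=[O:7]>>[BH2:9][NH2:6].CC(C)(C)[C@H:4](c1ncco1)[OH:7]`, which bonds change, what does the transition state look like, and how high is the barrier?

The forecaster could see the structures, the bonds that change, the level and the medium, and could see no number from the calculation. The step drawn here, read from left to right, is a transfer of two hydrogens from an amine borane to a carbonyl group. Partner A is `[BH3-:9][NH3+:6]`, which bears H6, N6, H9 and B9, and partner B is `CC(C)(C)[C:4](=[O:7])c1ncco1`, which bears C4 and O7. In partner A, B9 is bonded to N6, B9 bears H9 and N6 bears H6. In partner B, C4 is double bonded to O7 and also bears a tert-butyl group and a ring. That ring is five-membered and holds one nitrogen and one oxygen. H6-O7 and H9-C4 form, H6-N6 and B9-H9 break, and C4-O7 drops to a single bond.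

The forecaster pictured one cyclic passage in which B9 hands H9 to C4 while H6 moves from N6 to O7. It reasoned that a carbonyl group receiving a proton at O7 should be a strong hydride acceptor. The forecaster concluded that the hydride motion should be the more advanced of the two. H6 was thought to stay close to N6 and distant from O7. The forecaster inferred one length for H9-C4 and one for H6-O7 from this picture. The forecaster reasoned that the products should be considerably more stable than the reactants, so the transition state should not be late. The forecaster judged that it should be central, with one transfer partly advanced and the other lagging. The forecaster argued that the tert-butyl group should nudge the barrier upward and that the ring should partly compensate by making C4 a better hydride acceptor. The forecaster inferred a single figure for the barrier from these considerations.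

The frontier orbitals open the calculated picture. The gap from the HOMO of partner A to the LUMO of partner B at B3LYP-D3(BJ)/def2-SVP, 5.4 eV, is smaller than the gap from the HOMO of partner B to the LUMO of partner A at B3LYP-D3(BJ)/def2-SVP, 7.2 eV. Along the reaction coordinate, the path runs in one stage, and the saddle point carries a single imaginary frequency of 862i cm-1. Within that mode, H9-C4 makes up 39% of the stretching of the four forming and breaking bonds in the imaginary mode, and H6-O7 makes up 26% of the stretching of the four forming and breaking bonds in the imaginary mode.

The bonds around H6 are the next subject. The calculation pairs H6-N6 measuring 1.03 Å at the reactant end of the path with H6-N6 measuring 1.16 Å at the transition state. On the oxygen side, the path ends with H6-O7 measuring 0.97 Å at the product end of the path, and the optimised saddle point has H6-O7 measuring 1.33 Å at the transition state. The forecast of 1.50 Å for H6-O7 is 0.17 Å longer than the calculated value.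

The bonds around H9 come next. Here the computed path joins B9-H9 measuring 1.23 Å at the reactant end of the path to B9-H9 measuring 1.37 Å at the transition state. The carbon side ends with H9-C4 measuring 1.11 Å at the product end of the path, and the saddle point has H9-C4 measuring 1.41 Å at the transition state. For this carbon contact, the forecast of 1.45 Å for H9-C4 is 0.04 Å longer than the calculated value and counts as a hit.

How far has each bond come? Bond orders are Wiberg bond orders in the IAO basis and charges are IAO charges, at B3LYP-D3(BJ)/def2-SVP. The bond order of H6-O7 at the transition state, 0.32, is smaller than that of H9-C4, 0.40, and the bond order of H6-N6 at the transition state, 0.58, is larger than that of B9-H9, 0.52. The two bonds between heavy atoms appear as C4-O7 with a bond order of 1.34 at the transition state and B9-N6 with a bond order of 0.92. At boron, the calculation sets a charge of -0.35 e on B9 at the reactant end of the path beside a charge of -0.17 e on B9 at the transition state. At the carbonyl oxygen, it sets a charge of -0.41 e on O7 at the reactant end of the path beside a charge of -0.54 e on O7 at the transition state. At the transition state, H6-O7 and H6-N6 are about equally far along, and at the transition state, B9-H9 and H9-C4 are about equally far along. The four forming and breaking bonds have made 39% of their change in bond order on average at the transition state. The same structure has a synchronicity of 0.89 at the transition state. Concerning the place of the saddle point on the path, the blind forecast that the transition state would be central does not hold: the saddle point is early.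

The energies remain. The level is ωB97M-V/def2-TZVP//B3LYP-D3(BJ)/def2-SVP in the gas phase and the energies are given in free energy (low modes after Grimme, 1 M), unless something else is named; a barrier is counted from the complex of the two partners. For the overall step, the computed result is a reaction energy of -14.5 kcal/mol in free energy (low modes after Grimme, 1 M) between the minima at the two ends of the path at ωB97M-V/def2-TZVP//B3LYP-D3(BJ)/def2-SVP in the gas phase. The climb to the saddle point comes out as a barrier in free energy (low modes after Grimme, 1 M) above the complex of the two partners at ωB97M-V/def2-TZVP//B3LYP-D3(BJ)/def2-SVP in the gas phase that comes to 14.6 kcal/mol. The blind forecast of 22.0 kcal/mol for the barrier in free energy (low modes after Grimme, 1 M) above the complex of the two partners at ωB97M-V/def2-TZVP//B3LYP-D3(BJ)/def2-SVP in the gas phase lies 7.4 kcal/mol over the calculated value.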